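Bonds to account for in `C[C:2]([CH:3]=[CH2:5])=[CH2:1].C[C:7](C)=[S:8]>>C[C:2]1=[CH:3][CH2:5][C:7](C)(C)[S:8][CH2:1]1`: C5-C7 and C1-S8 are the two that form. Nothing is cut outright. C7-S8 drops to a single bond, as do C2-C1 and C5-C3, while C3-C2 rises to a double bond. The product has a six-membered ring holding one sulfur and one remaining double bond.

As drawn, from left to right, this step is a hetero-Diels-Alder reaction of a diene with a thiocarbonyl compound.

Partner A is `[CH2:5]=[CH:3][C:2](=[CH2:1])C`, which bears C1, C2, C3 and C5, and partner B is `C[C:7](C)=[S:8]`, which bears C7 and S8. Partner A has a methyl group on C2 and none on C3, the two inner carbons of its chain, while C1 and C5 are bare methylene ends. Partner B has two methyl groups on C7 and nothing on S8. The new ring runs C1, C2, C3, C5, C7, S8 and back to C1. C1 ends up bonded to sulfur and C5 to carbon, so the two new bonds differ in kind: one carbon-sulfur, one carbon-carbon. Open questions: how long are C5-C7 and C1-S8 at the transition state, which partner gives electrons, how high is the climb?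

Start with the geometry. The saddle point, with a single imaginary frequency of 389i cm-1, has lengths of 2.29 Å for C5-C7 and 2.51 Å for C1-S8 at the transition state. The finished ring has a C5-C7 distance of 1.55 Å at the product end of the path and a C1-S8 distance of 1.84 Å.

Charges are IAO charges and bond orders are Wiberg bond orders in the IAO basis, at B3LYP-D3(BJ)/def2-SVP. Which of the two new bonds has come further? The calculation has a bond order of 0.33 for C5-C7 at the transition state and a bond order of 0.33 for C1-S8. At the transition state, C1-S8 and C5-C7 are about equally far along. The two forming bonds have made 33% of their change in bond order on average at the transition state. And the bonds that were drawn double? Across them, the calculation has a bond order of 1.56 for C5-C3, a bond order of 1.53 for C2-C1 and a bond order of 1.49 for C7-S8. The drawn single bond C3-C2 has a bond order of 1.29 for C3-C2. Where does this point lie between the two ends, and does anything sit between them? The transition state is early, and the path has a single stage.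

Which partner gives electrons? Compare the frontier orbitals of the two molecules. The gap from the HOMO of partner B to the LUMO of partner A at B3LYP-D3(BJ)/def2-SVP, 5.1 eV, is larger than the gap from the HOMO of partner A to the LUMO of partner B at B3LYP-D3(BJ)/def2-SVP, 4.5 eV. In the charge itself, partner A has given up 0.12 e of charge at the transition state.

Now the energy: how high, and where does it end? What follows is electronic energy at M06-2X/def2-TZVP on geometries from B3LYP-D3(BJ)/def2-SVP in the gas phase, with each barrier counted from the separated molecules, wherever nothing else is named. The calculation gives a barrier of 14.3 kcal/mol above the separated molecules, in electronic energy at M06-2X/def2-TZVP//B3LYP-D3(BJ)/def2-SVP in the gas phase. The step ends with a reaction energy that comes to -38.8 kcal/mol between the separate, relaxed molecules of the two sides, in electronic energy at M06-2X/def2-TZVP//B3LYP-D3(BJ)/def2-SVP in the gas phase.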